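`CC(C)C[C:9](=[CH2:3])[CH-:6][N+:4]#[C:2]C>>CC(C)C[C:9]1=[CH:6][N:4]=[C:2](C)[CH2:3]1`

`C[C:2]#[N+:4][CH-:6][C:9](Oc1ccccc1)=[CH2:3]>>C[C:2]1=[N:4][CH:6]=[C:9](Oc2ccccc2)[CH2:3]1`

As drawn, from left to right, either reaction is a 1,5-electrocyclisation of a C-vinyl nitrile ylide.

Both reactions share the same five-atom chain: C2, N4, C6, C9, C3. C2 carries a methyl group and is triple-bonded to N4, which has the formal plus charge. N4 is joined to C6, a CH carbon with the formal minus charge. C6 is joined to C9, and C9 is double-bonded to C3, a methylene end. The two ends of the chain join, so a ring closes. C2-C3 forms, and no bond is drawn as broken. C9-C3 drops to a single bond, C6-C9 rises to a double bond, and C2-N4 is drawn as a double bond in the product. The one group that differs sits on C9. The isobutyl member has an isobutyl group there, attached through its methylene carbon; the phenoxy member has a phenoxy group, attached through its oxygen. C9 is not an end of the new bond: it stands next to C3, one of the two atoms joined by C2-C3. Each product is a five-membered ring of C2, N4, C6, C9 and C3, with the methyl group on C2 and a ring methylene at C3.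

All barriers here come from one level, B3LYP-D3(BJ)/def2-SVP, in the gas phase; which barrier is the lower is said only for gaps over 1.0 kcal/mol; the geometries come from B3LYP-D3(BJ)/def2-SVP for both kinds of energy, the harmonic frequencies from the same level; both members' barriers are counted from the reactant at its lowest located minimum; for the free energies every molecule counts as an ideal gas at 1 atm and 298.15 K.

The barriers in electronic energy are 13.3 kcal/mol for the isobutyl member and 13.6 kcal/mol for the phenoxy member; with 0.3 kcal/mol between the two, the barriers are too close to call.

For the isobutyl member the barrier in free energy is 13.2 kcal/mol, for the phenoxy member it is 15.0 kcal/mol; the gap is 1.8 kcal/mol, and the lower barrier is the isobutyl member's.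

The change from electronic energy to free energy moves the isobutyl member's barrier by -0.1 kcal/mol and the phenoxy member's by +1.4 kcal/mol; with its sign, as the phenoxy member's barrier less the isobutyl member's, the gap reads +0.3 kcal/mol and then +1.8 kcal/mol: a move of 1.5 kcal/mol.

Taking the counted pairs of the class together, 112 pairs of 98 reactions, a barrier's move has a median size of 0.8 kcal/mol, a gap's move one of 0.4 kcal/mol, and eight of ten gaps move by no more than 1.1 kcal/mol; the order that is called in electronic energy, in 57 pairs, stands in free energy in 43, is turned round in 1 and is too close to call in 13; this pair is among those counted.

As for a further pair of this class, take the gap in electronic energy as the estimate of the gap in free energy, usually to within 1.1 kcal/mol; a barrier by itself moves by 0.8 kcal/mol in the median, at least twice as far as a gap (0.4 kcal/mol); these numbers leave aside how near the harmonic treatment comes to the truth.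

Here the gap moves by 1.5 kcal/mol, which is beyond the allowance of 1.1 kcal/mol; and an order that cannot be called in electronic energy is called in free energy: the lower barrier is the isobutyl member's.

How often such an estimate holds was counted on some computed cases of the class; for further cases it may hold less often.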